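`COC(=O)[C@:2]12[C@@H](Cl)[C@H](C)[C@H:4]([CH:8]=[CH:9]1)[O:6][C:7]2=O`

The bonds to be broken are C2-C7 and C4-O6, in the reaction `COC(=O)[C@:2]12[C@@H](Cl)[C@H](C)[C@H:4]([CH:8]=[CH:9]1)[O:6][C:7]2=O>>COC(=O)[C:2]1=[CH:9][CH:8]=[CH:4][C@@H](C)[C@@H]1Cl.O=[C:7]=[O:6]`. As drawn, from left to right, this step is a retro-Diels-Alder loss of carbon dioxide from the bicyclic adduct of a 2-pyrone and an alkene. The reactant `COC(=O)[C@:2]12[CH:9]=[CH:8][C@H:4]([O:6][C:7]1=O)[C@@H](C)[C@@H]2Cl` has C2 and C4 as its two bridgehead atoms, and three bridges of two atoms each join them. One bridge is the carbon-carbon double bond between C8 and C9, with C9 bound to C2 and C8 bound to C4. The second is the lactone link, with the carbonyl carbon C7 bound to C2 and the ring oxygen O6 bound to C4. The third is a saturated pair of carbons: the one bound to C2 bears chlorine, and the one bound to C4 bears a methyl group. C2 is quaternary, and its fourth substituent is the methyl ester group. C4 carries one hydrogen. C7 bears a carbonyl oxygen in addition to its single bond to O6. As drawn, C2-C7 and C4-O6 break in the same step, and C7 with its two oxygens becomes carbon dioxide `O=[C:7]=[O:6]`, in which O6-C7 rises to a double bond. The six carbons of the remaining ring make up the cyclohexadiene `COC(=O)[C:2]1=[CH:9][CH:8]=[CH:4][C@@H](C)[C@@H]1Cl`: C2-C9 rises to a double bond, as does C8-C4, and C9-C8 drops to a single bond. C2 now bears the ester group on a double bond, and C4 keeps its hydrogen as an alkene carbon. Both barriers count from the reactant at its lowest located minimum, at B3LYP-D3(BJ)/def2-SVP, with geometries and harmonic frequencies of that level, as an ideal gas at 298.15 K and 1 atm; in this class one molecule passes through the saddle point. To the electronic barrier are added the changes in zero-point energy and thermal enthalpy and the entropy term, which is minus the temperature times the change in entropy. In free energy the barrier of this step reads 26.4 kcal/mol, in electronic energy 29.0 kcal/mol: they differ by the correction, -2.6 kcal/mol. The entropy term alone comes to -0.6 kcal/mol: a single molecule keeps its translation and nearly all its rotation on the way to the saddle point. Counted over 244 of the class's steps, the correction has a median of -3.0 kcal/mol; the middle four fifths reach from -3.5 kcal/mol to -2.6 kcal/mol; the step told here lies at the upper end of that range. An estimate for a further step of the class: its electronic barrier with 3.0 kcal/mol taken off, give or take 0.5 kcal/mol; at least four counted steps in five bear that out. 29.0 kcal/mol less 3.0 kcal/mol leaves 26.0 kcal/mol; computed: 26.4 kcal/mol; the gap, 0.4 kcal/mol, lies inside the margin. On the same geometries the more reliable ωB97M-V/def2-TZVP gives this step an electronic barrier of 36.1 kcal/mol.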